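How far along its path does the saddle point of this step lie, and does the step go with the others of its class?

Let us begin with what the drawing shows, the groups on and beside the reacting atoms: `CC(=O)OC[C:4]1=[C:9](C#N)[C@@H:6]2O[C@H:1]1[CH:7]=[CH:3]2>>CC(=O)OC[c:4]1[c:9](C#N)[cH:6]o[cH:1]1.[CH:3]#[CH:7]`. C6 and C1 are the two bridgehead carbons of the reactant. Each bears one hydrogen, and each is bonded to the bridging oxygen, which joins them. C3 and C7 form the unsubstituted carbon bridge: they are joined by a double bond, and each bears one hydrogen and no other group. The substituents stand on the other carbon bridge. Next to C6 lies C9, which bears the cyano group. Next to C1 lies C4, which bears the acetoxymethyl group, a methylene carrying an acetate ester through its oxygen. C9 and C4 are joined by a drawn double bond, so each bridgehead has a substituted alkene carbon as its neighbour on that side. The two bridgeheads therefore differ in their surroundings: C6 has the cyano-bearing carbon beside it, and C1 has the carbon with the ester side chain.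

As drawn, from left to right, this step is a retro-Diels-Alder loss of an alkyne from a 7-oxanorbornadiene to a furan.

Now the account of the bonds. Two bonds break, C6-C3 and C1-C7, and no bond forms between atoms that were apart in the reactant. C3 and C7 leave with their hydrogens as a separate molecule, acetylene, and the double bond C7-C3 of the reactant becomes its triple bond. The rest of the skeleton stays in one piece. The five atoms C1, C4, C9, C6 and the bridging oxygen already form a ring in the reactant, and this ring is the furan of the product. Within that ring the drawing changes: in the Kekulé form of the furan, C6-C9 rises to a double bond, C4-C1 rises to a double bond, and C9-C4 drops to a single bond. C1 and C6 keep their hydrogens and become the two ring carbons attached to the oxygen. C9 keeps the cyano group and C4 keeps the acetoxymethyl group, whose ester is untouched, so the furan carries these two groups on neighbouring carbons. One molecule becomes two, and between them the products hold every atom of the reactant.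

At B3LYP-D3(BJ)/def2-SVP in the gas phase: electronic energies, counted from the minimum at the reactant end of the path; a bond's progress is the share made of its change in Wiberg bond order between the path's two ends.

This step's barrier is 38.3 kcal/mol and its reaction energy +11.6 kcal/mol.

The saddle point has C6-C3 at 2.07 Å (bond order 0.43) and C1-C7 at 2.24 Å (bond order 0.34).

On the mean the two breaking bonds have come 60% of their way at the saddle point; the 224 steps of its class computed alike show a median of 60%, eight of ten between 59% and 63%: this step lies at that median.

Of these steps the half with a reaction energy of +11.2 kcal/mol or under has its saddle points at a median of 60%, the other half at 61%: within a point of each other: in this class the two halves do not part; this step is of the more uphill half.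

Its class beside two others computed alike, in the order of their median reaction energies; each gives that median and the median of how far the bonds have come at the saddle points: 44 steps of the kind an uncatalysed four-centre hydrosilylation of a carbonyl group: -36.5 kcal/mol, 42%; 237 steps of the kind a four-electron ring opening of a 2H-oxete: -27.4 kcal/mol, 49%; this step's own class, 224 steps: +11.2 kcal/mol, 60%.

On a next step of this step's class allow for 3 points to either side of the class's median: eight of ten or more of its steps lie within that.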